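`COC(=O)C[N:9](C)C.COC(=O)[CH2:7][Cl:5]`

The bonds to watch are N9-C7 and C7-Cl5, and this is the reaction that holds them: `COC(=O)C[N:9](C)C.COC(=O)[CH2:7][Cl:5]>>COC(=O)C[N+:9](C)(C)[CH2:7]C(=O)OC.[Cl-:5]`. N9-C7 forms and C7-Cl5 breaks, in the same step. The step drawn here, read from left to right, is a Menshutkin reaction (an amine with an alkyl halide). Read the two sides and you can do the bookkeeping yourself. On the left, N9 is a neutral nitrogen with three carbon neighbours, and C7 is a methylene carbon between the ester group and Cl5. On the right, N9 has four carbon neighbours and a formal positive charge, and Cl5 stands alone as a chloride anion. Two neutral molecules go in, and two ions come out.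

How high is the barrier? One saddle point carries several correct numbers. Which kind of energy do you quote, and from which starting point do you count? Let us fix the convention: the level is ωB97M-V/def2-TZVP//B3LYP-D3(BJ)/ma-def2-SVP (with p functions on hydrogen) in a conductor-like polarizable continuum model of acetonitrile and the energies are given in electronic energy, unless something else is named; a barrier is counted from the separated molecules; the geometries were optimised in that medium too. The saddle point sits at a 13.7 kcal/mol barrier in electronic energy above the separated molecules at ωB97M-V/def2-TZVP//B3LYP-D3(BJ)/ma-def2-SVP (with p functions on hydrogen) in a conductor-like polarizable continuum model of acetonitrile.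

Now walk through the kinds of energy, one at a time. Zero-point energy is the vibrational energy that a molecule retains even in its lowest vibrational state. With that term the saddle point stands at a 15.1 kcal/mol barrier in electronic energy with zero-point energy above the separated molecules at ωB97M-V/def2-TZVP//B3LYP-D3(BJ)/ma-def2-SVP (with p functions on hydrogen) in a conductor-like polarizable continuum model of acetonitrile. Enthalpy is the next kind, and there the calculation places it at a 15.1 kcal/mol barrier in enthalpy above the separated molecules at ωB97M-V/def2-TZVP//B3LYP-D3(BJ)/ma-def2-SVP (with p functions on hydrogen) in a conductor-like polarizable continuum model of acetonitrile. What about free energy? The calculation has a 27.3 kcal/mol barrier in free energy (harmonic, 1 atm) above the separated molecules at ωB97M-V/def2-TZVP//B3LYP-D3(BJ)/ma-def2-SVP (with p functions on hydrogen) in a conductor-like polarizable continuum model of acetonitrile. And the low modes? Turn to them and you meet a 28.4 kcal/mol barrier in free energy (low modes after Grimme, 1 atm) above the separated molecules at ωB97M-V/def2-TZVP//B3LYP-D3(BJ)/ma-def2-SVP (with p functions on hydrogen) in a conductor-like polarizable continuum model of acetonitrile. The standard state comes next, and you now read a 26.5 kcal/mol barrier in free energy (low modes after Grimme, 1 M) above the separated molecules at ωB97M-V/def2-TZVP//B3LYP-D3(BJ)/ma-def2-SVP (with p functions on hydrogen) in a conductor-like polarizable continuum model of acetonitrile. For the harmonic treatment the same step shows a 25.4 kcal/mol barrier in free energy (harmonic, 1 M) above the separated molecules at ωB97M-V/def2-TZVP//B3LYP-D3(BJ)/ma-def2-SVP (with p functions on hydrogen) in a conductor-like polarizable continuum model of acetonitrile.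

From where is all this counted? So far, from the separated molecules. The two partners also form a complex, and that complex is a starting point of its own. Take it as your zero and you read a 17.7 kcal/mol barrier in electronic energy above the complex of the two partners at ωB97M-V/def2-TZVP//B3LYP-D3(BJ)/ma-def2-SVP (with p functions on hydrogen) in a conductor-like polarizable continuum model of acetonitrile. Turn to free energy and you find an 18.8 kcal/mol barrier in free energy (low modes after Grimme, 1 M) above the complex of the two partners at ωB97M-V/def2-TZVP//B3LYP-D3(BJ)/ma-def2-SVP (with p functions on hydrogen) in a conductor-like polarizable continuum model of acetonitrile.

How far apart do the two zeros lie? Counted from the complex of the two partners the barrier in electronic energy at B3LYP-D3(BJ)/ma-def2-SVP (with p functions on hydrogen) in a conductor-like polarizable continuum model of acetonitrile is 5.4 kcal/mol higher than counted from the separated molecules. The depth of the complex is no sharp number here: in a double-zeta basis close partners borrow each other's basis functions, and that lowers both the complex and the transition state by a few kcal/mol against the separated molecules.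

Where does the step lead? You arrive at a reaction energy in electronic energy between the minima at the two ends of the path at ωB97M-V/def2-TZVP//B3LYP-D3(BJ)/ma-def2-SVP (with p functions on hydrogen) in a conductor-like polarizable continuum model of acetonitrile that comes to -15.4 kcal/mol. You also have a reaction energy in electronic energy between the minima at the two ends of the path at B3LYP-D3(BJ)/ma-def2-SVP (with p functions on hydrogen) in a conductor-like polarizable continuum model of acetonitrile that comes to -19.8 kcal/mol.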